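How high is the barrier of the step `N[C:7](=O)[CH:5](C(O)[C:4](O)=[O:9])[NH2:6]>>[H]/[N:6]=[CH:5]/C(O)[C:4](O)([OH:9])[C:7](N)=O`, and what does it say for a next step of its class?

In the reactant `N[C:7](=O)[CH:5]([NH2:6])C(O)[C:4](=[O:9])O`, C5 carries one hydrogen, the amino nitrogen N6, the amide carbon C7 and a carbon bearing a hydroxyl group; that hydroxyl-bearing carbon links C5 to C4, the carbon of a carboxylic acid group, whose doubly bonded oxygen is O9. What changes in this step is this: a carbon-carbon bond forms, a hydrogen-oxygen bond forms, a carbon-carbon bond breaks, a hydrogen-nitrogen bond breaks, a carbon-nitrogen single bond becomes a double bond and a carbon-oxygen double bond becomes a single bond; the class of this step holds steps that start from one molecule, taken from a public data set and computed anew, that share one pattern of such changes with it. Membership goes by the changing bonds and by which of them share an atom, not by what else the molecule bears; the largest member has 10 non-hydrogen atoms.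

N6 bears H6 and a second hydrogen, C7 bears the amide nitrogen and a doubly bonded oxygen, and C4 bears a hydroxyl group beside O9. C5-C7 breaks and C4-C7 forms, which carries the amide group from C5 to C4, the two carbons that flank the hydroxyl-bearing carbon. N6-H6 breaks and O9-H6 forms, which passes H6 from the amino nitrogen to the oxygen of the acid group. C5-N6 rises to a double bond, and C4-O9 drops to a single bond. At the saddle point the reacting atoms C4, C7, C5, N6, H6 and O9 form a ring of six atoms. New in the product `[H]/[N:6]=[CH:5]/C(O)[C:4](O)([OH:9])[C:7](N)=O` is a carbon-nitrogen double bond whose ends, C5 and N6, each bear one hydrogen, and a carbon C4 that bears two hydroxyl groups and the amide group.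

Barriers from the minimum at the reactant end of the path, in electronic energy, in the gas phase, on geometries optimised at B3LYP-D3(BJ)/def2-SVP. 72.6 kcal/mol at M06-2X/def2-TZVP, 72.5 kcal/mol at ωB97M-V/def2-TZVP: this step's barrier moves by -0.1 kcal/mol between the two. Among the 60 steps of its class computed alike the median move is +0.2 kcal/mol; between -0.9 kcal/mol and +2.9 kcal/mol lie eight of ten: this step lies inside that span. A small median move, +0.2 kcal/mol: the allowance is what to mind; take the barrier at M06-2X/def2-TZVP of a next step computed alike and add the median of its class; the barrier at ωB97M-V/def2-TZVP should lie within 2.7 kcal/mol of that: eight of ten or more of the counted steps lay inside. This step's own barriers, 72.6 kcal/mol at M06-2X/def2-TZVP and 72.5 kcal/mol at ωB97M-V/def2-TZVP, differ by 0.1 kcal/mol; once the median is added the distance is 0.3 kcal/mol (the sum: 72.8 kcal/mol): within the allowance; for this one step adding the median widens the miss. This step belongs to the 60 steps counted.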